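Two bonds have to be made in `FC(F)(F)[C:5]#[N+:7][O-:2].C/[CH:3]=[CH:1]\c1ccncc1>>C[C@@H:3]1[C:5](C(F)(F)F)=[N:7][O:2][C@@H:1]1c1ccncc1`: C5-C3 forms, and O2-C1 forms. C3-C1 drops to a single bond, and C5-N7, drawn as a triple bond on the left, drops to a double bond. C5 carries the trifluoromethyl group, C3 the methyl group and C1 the pyridine ring. On the right, C3, C5, N7, O2 and C1 stand in a five-membered ring.

The step drawn here, read from left to right, is a 1,3-dipolar cycloaddition of a nitrile oxide to an alkene.

At the saddle point the reacting atoms form a ring of five atoms. That saddle point and the minima on both sides were optimised at B3LYP-D3(BJ)/def2-SVP in the gas phase, and each of the other levels discussed here is a single point on those geometries. Three questions are open. How high is the barrier at the level of the geometries? What is the reaction energy there? And how far does each number differ when the level changes while the structures stay as they are?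

Unless something else is named, an energy here is an electronic energy at B3LYP-D3(BJ)/def2-SVP in the gas phase and a barrier is counted from the separated molecules.

For the step as drawn, the calculation finds a barrier that comes to 6.5 kcal/mol above the separated molecules, in electronic energy at B3LYP-D3(BJ)/def2-SVP in the gas phase. Across the whole step it has a reaction energy of -47.7 kcal/mol between the separate, relaxed molecules of the two sides, in electronic energy at B3LYP-D3(BJ)/def2-SVP in the gas phase.

What does the barrier come to when the basis set is exchanged and the optimised structures are left alone? This single point gives a barrier that comes to 5.1 kcal/mol above the separated molecules, in electronic energy at B3LYP-D3(BJ)/6-31G(d)//B3LYP-D3(BJ)/def2-SVP in the gas phase. For the two ends of the step it gives a reaction energy of -51.5 kcal/mol between the separate, relaxed molecules of the two sides, in electronic energy at B3LYP-D3(BJ)/6-31G(d)//B3LYP-D3(BJ)/def2-SVP in the gas phase. Set against the level of the geometries, in electronic energy in the gas phase, the change from B3LYP-D3(BJ)/def2-SVP to B3LYP-D3(BJ)/6-31G(d)//B3LYP-D3(BJ)/def2-SVP lowers the barrier, counted from the separated molecules, by 1.4 kcal/mol.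

The same basis set appears once more. What stands there for this saddle point? The computed value is a barrier that comes to 12.6 kcal/mol above the separated molecules, in electronic energy at B3LYP/6-31G(d)//B3LYP-D3(BJ)/def2-SVP in the gas phase. The two ends of the step are separated by a reaction energy of -43.8 kcal/mol between the separate, relaxed molecules of the two sides, in electronic energy at B3LYP/6-31G(d)//B3LYP-D3(BJ)/def2-SVP in the gas phase. For the shift, in electronic energy in the gas phase, the change from B3LYP-D3(BJ)/def2-SVP to B3LYP/6-31G(d)//B3LYP-D3(BJ)/def2-SVP raises the barrier, counted from the separated molecules, by 6.1 kcal/mol.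

Two levels remain, and they share a basis set of their own. Take ωB97M-V/def2-TZVP to begin with. The single point there yields a barrier that comes to 12.7 kcal/mol above the separated molecules, in electronic energy at ωB97M-V/def2-TZVP//B3LYP-D3(BJ)/def2-SVP in the gas phase, and for the whole step it yields a reaction energy of -55.6 kcal/mol between the separate, relaxed molecules of the two sides, in electronic energy at ωB97M-V/def2-TZVP//B3LYP-D3(BJ)/def2-SVP in the gas phase. Its shift is plain: in electronic energy in the gas phase, the change from B3LYP-D3(BJ)/def2-SVP to ωB97M-V/def2-TZVP//B3LYP-D3(BJ)/def2-SVP raises the barrier, counted from the separated molecules, by 6.2 kcal/mol.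

The series closes with ωB97X-D/def2-TZVP. Here the saddle point stands at a barrier that comes to 14.4 kcal/mol above the separated molecules, in electronic energy at ωB97X-D/def2-TZVP//B3LYP-D3(BJ)/def2-SVP in the gas phase. The step as a whole comes with a reaction energy of -50.3 kcal/mol between the separate, relaxed molecules of the two sides, in electronic energy at ωB97X-D/def2-TZVP//B3LYP-D3(BJ)/def2-SVP in the gas phase. For this last single point, in electronic energy in the gas phase, the change from B3LYP-D3(BJ)/def2-SVP to ωB97X-D/def2-TZVP//B3LYP-D3(BJ)/def2-SVP raises the barrier, counted from the separated molecules, by 7.9 kcal/mol.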